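The reaction `C/[CH:4]=[N+:5](/C)[O-:6].C/[N:8]=[CH:7]/CC(F)F>>C[C@H:4]1[N:5](C)[O:6][C@H:7](CC(F)F)[N:8]1C` carries, as drawn, a methyl group and a hydrogen on C4, and a methyl group on N5, the nitrogen that also holds O6. In the other reactant, N8 bears a methyl group, while C7 bears a hydrogen and a methylene group, and that methylene runs on to a carbon with two fluorine atoms and a hydrogen. Those fluorine atoms stand on neither reacting atom: the carbon that holds them lies two bonds from C7. As drawn, from left to right, this step is a 1,3-dipolar cycloaddition of a nitrone to an imine.

The nitrone `C/[CH:4]=[N+:5](/C)[O-:6]` brings three atoms to the reaction: C4, N5 and O6. Its C4-N5 bond is drawn double, N5 carries a formal positive charge and O6 a formal negative one. The imine `C/[N:8]=[CH:7]/CC(F)F` brings two atoms, C7 and N8, joined by a double bond and free of formal charge. Two bonds form in this step: C4-N8 joins the carbon end of the nitrone to the nitrogen of the imine, and O6-C7 joins the oxygen end of the nitrone to the carbon of the imine. C4-N5 drops to a single bond, and N8-C7 drops to a single bond. N5-O6 is drawn single in the reactant and in the product. All atoms of both reactants stay in one molecule, and the formal charges on N5 and O6 are absent from the product `C[C@H:4]1[N:5](C)[O:6][C@H:7](CC(F)F)[N:8]1C`.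

That product is a saturated five-membered ring, which runs through C4, N5, O6, C7 and N8 and back to C4. Each of C4 and C7 starts with a double bond to nitrogen and ends with single bonds to two ring heteroatoms. C4 keeps its methyl group and C7 keeps its methylene group, and both carbons are stereocentres as drawn. N8 ends with three single bonds, to C4, C7 and its methyl group; N5 also ends with three, to C4, O6 and its methyl group; O6 ends bonded to N5 and C7. At the saddle point the reacting atoms form a ring of five atoms, and its shape is exo.

Energies are electronic, at B3LYP-D3(BJ)/def2-SVP in the gas phase, counted from the complex of the two partners; how far a bond has come means the share made of its change in Wiberg bond order between the path's two ends. This step's barrier is 25.8 kcal/mol and its reaction energy -10.4 kcal/mol. The saddle point in numbers: C4-N8 2.11 Å (bond order 0.39) and O6-C7 1.95 Å (bond order 0.45). On the mean the two forming bonds have come 44% of their way at the saddle point; the 70 steps of its class computed alike show a median of 44%, eight of ten between 41% and 47%: this step lies inside that span. Cut in two at their median reaction energy, -11.9 kcal/mol, these steps part so: the more downhill half has its saddle points at a median of 43%, the other half at 45%: in this class the bonds have come less far at the saddle points of the more downhill steps; this step is of the less downhill half. Three classes computed alike, in the order of their median reaction energies, each with that median and with the median of how far the bonds have come at its saddle points: 255 steps of the kind a loss of carbon dioxide from a dioxazolone to an isocyanate (the Lossen type): -46.1 kcal/mol, 45%; this step's own class, 70 steps: -11.9 kcal/mol, 44%; 138 steps of the kind a [1,5]-sigmatropic shift of an acyl group around a cyclopentadiene ring: -1.4 kcal/mol, 50%. Eight of ten or more of the steps of this step's class keep within 3 points of its median; allow for as much on a next step of the class; less far the more downhill that next step is.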